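`C[B@H-:9](c1ccc(Cl)cc1)[N+:7](C)=[CH2:1]`

H9-C1 has to be made and B9-H9 has to be broken in the step `C[B@H-:9](c1ccc(Cl)cc1)[N+:7](C)=[CH2:1]>>C[B:9](c1ccc(Cl)cc1)[N:7](C)[CH3:1]`. As drawn, from left to right, this step is a hydride shift from boron to carbon in the Lewis adduct of a borane and an imine. The step starts from the Lewis adduct of the borane and the imine, and the B-N bond stays; the saddle point and the path are computed here for that adduct alone, in the gas phase.

The drawn structures settle the connectivity. B9 carries a methyl group, a chlorophenyl ring and H9, and it is joined to N7. N7 carries a methyl group and stands double-bonded to the methylene carbon C1. The reactant is drawn with a formal negative charge on B9 and a formal positive charge on N7, and the product with neither. H9 has to pass between B9 and C1, two atoms that are both bonded to N7. C1-N7 drops to a single bond, and C1 ends as a second methyl group on N7.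

What the drawing leaves open is the shape of the passage. How long are the two bonds at the saddle point? The path opens with B9-H9 at 1.23 Å at the reactant end of the path. The structure at the saddle point has 1.87 Å for H9-C1 and 1.27 Å for B9-H9 at the transition state. The other end of the path has H9-C1 at 1.09 Å at the product end of the path.

By bond order is meant the Wiberg bond order in the IAO basis, by charge the IAO charge, at B3LYP-D3(BJ)/def2-SVP. How far has each bond come? The saddle point carries H9-C1 with a bond order of 0.12 at the transition state and B9-H9 with a bond order of 0.75. H9-C1 stands at 13% of its change in bond order, and B9-H9 stands at 21% of its change in bond order. On average the two forming and breaking bonds stand at 17% of their change in bond order. And the two bonds at N7? Here the saddle point has C1-N7 with a bond order of 1.51 and B9-N7 with a bond order of 0.57.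

What becomes of the charge on the atoms that H9 leaves and joins? The calculation pairs B9 with a charge of -0.04 e at the reactant end of the path with B9 with a charge of 0.05 e at the transition state. For the receiving atom, the pairing is C1 with a charge of -0.07 e at the reactant end of the path with C1 with a charge of 0.00 e at the transition state.

Where between reactant and product does the saddle point lie? This is an early transition state, and along the path the bonds change in one stage. The same structure has a synchronicity of 0.76 at the transition state.

How high is the climb? Here the level is ωB97M-V/def2-TZVP//B3LYP-D3(BJ)/def2-SVP in the gas phase, energies are told in electronic energy and a barrier is measured from the reactant at its lowest located minimum, save where something else is named. The calculation gives a 29.4 kcal/mol barrier in electronic energy above the reactant at its lowest located minimum at ωB97M-V/def2-TZVP//B3LYP-D3(BJ)/def2-SVP in the gas phase. Where does the step end? Its end point comes with a -31.6 kcal/mol reaction energy in electronic energy between the reactant and the product, each at its lowest located minimum at ωB97M-V/def2-TZVP//B3LYP-D3(BJ)/def2-SVP in the gas phase.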